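The forecaster could see the drawn structures, the list of bonds that change, and the method that was going to be used. It could see no energy, no length and no bond order. The reaction is `[H]/N=[C:8](/[O:6][C:9](C)=O)[C:2](N)=O>>C[C:9](=O)[C:2](N)=O.N=[C:8]=[O:6]`. In the reactant `[H]/N=[C:8](/[O:6][C:9](C)=O)[C:2](N)=O` the carbon C8 carries an imine nitrogen, the oxygen O6 and the amide carbon C2. O6 in turn carries the acetyl carbon C9. On the product side there are two molecules, `C[C:9](=O)[C:2](N)=O` and `N=[C:8]=[O:6]`. Reading one drawing against the other, C9-C2 forms, C8-C2 breaks and C9-O6 breaks. The four reacting atoms C8, O6, C9 and C2 make a ring of four atoms at the transition state.

From these drawings the forecaster reasoned toward a barrier. It reasoned that a four-centre arrangement has to give up two single bonds and make a carbon-carbon bond with poor overlap, so the barrier should be high. Two things were expected to take something off it. The forecaster thought that the acetyl carbon C9 could accept the incoming carbon through its empty carbonyl orbital. It reasoned also that O6 should be a fair leaving group, since it would become the oxygen of a stable cumulated product. Against this the forecaster argued that C2 should be a poor nucleophile, because it would bring only the electrons of its bond to C8.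

On the look of the transition state, the forecaster expected the two sides to lie close in energy. It reasoned that a strong cumulated carbon-oxygen double bond would be won, while the conjugation of the reactant would be given up and a weak bond between two carbonyl carbons would be made. From that balance it inferred that the transition state should be central. The forecaster pictured the acetyl group as an acylium-like unit held between O6 and C2. It expected C9-O6 to be clearly stretched, and it expected C9-C2 to be still long for a carbon-carbon bond. The forecaster thought that both bonds would be partial to a like degree.

The RGD1 data set gives the saddle point and the energies: electronic energies at B3LYP-D3/TZVP in the gas phase, each side as the set optimised it, each molecule on its own. Ours, on the set's geometries, are the bond orders (Wiberg, IAO basis) and the IAO charges, at B3LYP-D3(BJ)/def2-SVP. The set assigned the saddle point to this reaction with a trained classifier, and it reports no path followed from it at a DFT level.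

Begin with the geometry of the four-atom ring. The optimised saddle point has C9-C2 measuring 2.11 Å at the transition state. On this new carbon-carbon contact, the forecast of 2.05 Å for C9-C2 is 0.06 Å shorter than the calculated value and counts as a hit. The bond from the acetyl carbon to oxygen comes next, with C9-O6 measuring 1.84 Å. The forecast of 1.95 Å for C9-O6 is 0.11 Å longer than the calculated value and counts as a hit. The third changing bond completes the ring, and here the structure shows C8-C2 measuring 2.01 Å.

The bond orders say how much of each bond is present at these distances. The analysis assigns a bond order of 0.29 for C9-C2, and beside it a bond order of 0.38 for C8-C2 and a bond order of 0.36 for C9-O6. The fourth side of the ring has a bond order of 1.41 for C8-O6. Put as shares of the change between the reactant and the products: C9-C2 has made 33% of its change in bond order, C8-C2 has made 58% of its change in bond order, and C9-O6 has made 65% of its change in bond order. For the forming bond against each breaking one: at the transition state, C9-O6 is further along than C9-C2, and at the transition state, C9-C2 is less advanced than C8-C2. On average the three forming and breaking bonds stand at 52% of their change in bond order at the transition state. As to where the saddle point stands between the two sides, the blind forecast that the transition state would be central holds: the transition state is central.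

Now the energies. The two sides of the reaction differ by a reaction energy of 0.7 kcal/mol. For the way back the data set implies a reverse barrier above the separate products that comes to 65.9 kcal/mol. In the forward direction the calculation gives a 66.6 kcal/mol barrier above the reactant. For that height, the blind forecast of 65.0 kcal/mol for the barrier lies 1.6 kcal/mol under the calculated value and counts as a hit.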